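`[CH:1]#[N+:9][S-:5].CN(C)C(=O)[CH:3]=[C:6](C)C`

Start with what is drawn, and trust nothing else yet. The common partner is `[CH:1]#[N+:9][S-:5]`. C1 carries one hydrogen and is drawn triple-bonded to N9, N9 carries a formal plus charge, and S5 at the far end carries a formal minus charge. Facing it stands a trisubstituted alkene, with C6 and C3 as its two doubly bonded carbons. C6 bears two methyl groups in every member. C3 bears one hydrogen and the group that varies. The reacting atoms are thus the same throughout, and the group on C3 is the one thing that changes.

What has to happen to these atoms? C1-C6 forms and S5-C3 forms in the same step. C6-C3 drops to a single bond, and C1-N9, drawn triple at the start, is drawn double in the product. Each member ends as a five-membered ring of three carbons, one sulfur and one nitrogen, as in `CN(C)C(=O)[C@@H:3]1[S:5][N:9]=[CH:1][C:6]1(C)C`.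

What, then, sits next to C3 in each alkene? In `C[C:6](C)=[CH:3]C(=O)N(C)C` the dimethylcarbamoyl group joins C3 through its carbonyl carbon, and that carbon also carries the oxygen and the dimethylamino nitrogen. The other three alkenes place a ring on C3, joined through a ring carbon. In `C[C:6](C)=[CH:3]c1ccncc1` the ring has six atoms, and its nitrogen stands directly opposite the carbon attached to C3. In `CC(C)=Cc1ncco1` the ring has five atoms, and the attached carbon lies between the ring nitrogen and the ring oxygen. In `CC(C)=Cc1cccnc1` the six-membered ring returns, with one ring carbon between the attached carbon and the nitrogen. So the drawings give one carbonyl member and three ring members, and two of the ring members differ in the place of a single nitrogen.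

Can the drawings alone rank the barriers? The forecaster reasoned that the barrier would depend mostly on how well the group on C3 would lower the empty orbital of the alkene. It reasoned that stronger conjugating acceptors should give lower barriers. The forecaster expected that the 4-pyridyl group would withdraw most strongly and give the lowest barrier, because its ring nitrogen would be in direct conjugation with the carbon attached to the alkene. The forecaster judged that the oxazol-2-yl group would come second, because its attached carbon should be electron-poor. The 3-pyridyl group should withdraw only inductively, and its barrier should be higher. The forecaster argued that the amide nitrogen of the dimethylcarbamoyl group would already donate into the carbonyl and blunt its power to accept electron density. The forecaster expected that this member would have the highest barrier of the four.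

That is a claim about energies, and a claim about energies needs a stated scale before anyone can test it. Throughout what comes next, the level is ωB97M-V/def2-TZVP//B3LYP-D3(BJ)/def2-SVP in the gas phase and the energies are given in electronic energy, unless something else is named; a barrier is counted from the separated molecules.

How high does each barrier stand? The blind forecast that the barriers would rise in the order the 4-pyridyl member, the oxazol-2-yl member, the 3-pyridyl member and the dimethylcarbamoyl member does not hold: in rising order of the barrier in electronic energy above the separated molecules at ωB97M-V/def2-TZVP//B3LYP-D3(BJ)/def2-SVP in the gas phase: the dimethylcarbamoyl member, 10.2 kcal/mol; the oxazol-2-yl member, 11.4 kcal/mol, and the 3-pyridyl member, 12.0 kcal/mol, and the 4-pyridyl member, 12.0 kcal/mol, about the same. How wide is the whole spread? Across the four members the calculation gives a range of 1.8 kcal/mol between the lowest and the highest value of the barrier in electronic energy above the separated molecules at ωB97M-V/def2-TZVP//B3LYP-D3(BJ)/def2-SVP in the gas phase in the series.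

A ranking of barriers invites the next question: what else differs from member to member? A careful reader takes one quantity at a time, and the plainest candidate compares the separated molecules with the finished rings. In rising order of the reaction energy in electronic energy between the separate, relaxed molecules of the two sides at ωB97M-V/def2-TZVP//B3LYP-D3(BJ)/def2-SVP in the gas phase: the 3-pyridyl member, -51.4 kcal/mol, and the 4-pyridyl member, -50.9 kcal/mol, about the same; the dimethylcarbamoyl member, -49.3 kcal/mol; the oxazol-2-yl member, -48.2 kcal/mol.

That covers the starting molecules and the products. What of the point between them? Distances and charges have to enter here, and a charge means little until its definition is stated. For what follows, the charges are IAO charges and the bond orders are of Wiberg's kind, in the IAO basis, at B3LYP-D3(BJ)/def2-SVP. Where on the path does the saddle point lie? The transition state is early in all four members.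

Which distances can be put side by side? For the new bond at C6, in rising order of the length of C1-C6 at the transition state: the dimethylcarbamoyl member, 2.14 Å, and the oxazol-2-yl member, 2.15 Å, about the same; the 3-pyridyl member, 2.19 Å, and the 4-pyridyl member, 2.19 Å, about the same. And what of the sulfur end of the partner? The optimised structures place S5-C3 at 2.90 Å at the transition state of the dimethylcarbamoyl member and S5-C3 at 2.93 Å at the transition state of the 4-pyridyl member. For the two remaining members they place S5-C3 at 2.97 Å at the transition state of the oxazol-2-yl member and S5-C3 at 2.95 Å at the transition state of the 3-pyridyl member.

A distance is silent on charge, so that has to be asked separately. C3 holds the varied group, and it is the atom to look at next. The computed saddle points show C3 with a charge of -0.19 e at the transition state of the dimethylcarbamoyl member, beside C3 with a charge of -0.14 e at the transition state of the 4-pyridyl member. Next to these stand C3 with a charge of -0.17 e at the transition state of the oxazol-2-yl member and C3 with a charge of -0.14 e at the transition state of the 3-pyridyl member. What about the other alkene carbon, the one with the two methyl groups? The same structures show C6 with a charge of 0.05 e at the transition state of the dimethylcarbamoyl member and C6 with a charge of 0.02 e at the transition state of the 4-pyridyl member. Beside them come C6 with a charge of 0.04 e at the transition state of the oxazol-2-yl member and C6 with a charge of 0.02 e at the transition state of the 3-pyridyl member.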